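Start at the board with the groups on the reacting atoms, and read them off `COC(=O)C[C:8]#[N+:5][S-:4].C[C:9](C=O)=[CH2:3]>>COC(=O)C[C:8]1=[N:5][S:4][CH2:3][C@:9]1(C)C=O`. On the left stands the nitrile sulfide `COC(=O)C[C:8]#[N+:5][S-:4]`, on the right methacrolein `[CH2:3]=[C:9](C)C=O`. What sits on C8? A methylene group, and that methylene carries the methyl ester, so the ester group stands one carbon away from the reacting atom. C8 is joined by a triple bond to N5, which bears a formal positive charge, and N5 is joined to S4, which bears a formal negative charge and nothing else. Now turn to the other partner. What sits on C9? A methyl group, a formyl group and a double bond to C3. And on C3? Two hydrogens, so this is a bare methylene end.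

Which ends meet? You read that off the product, `COC(=O)C[C:8]1=[N:5][S:4][CH2:3][C@:9]1(C)C=O`. C8 is bonded to C9 there, and S4 is bonded to C3, so two bonds form in this one reaction. The product is a five-membered ring that holds one nitrogen, one sulfur and three carbons. What becomes of the multiple bonds? The triple bond of the nitrile sulfide ends up as the double bond inside the ring, and the double bond of methacrolein ends up as a single bond. The formal charges on N5 and S4 are gone as drawn. No hydrogen changes its place, and the ester and formyl groups stand as they were, the ester on its methylene arm at C8 and the formyl group on C9. In the product C9 is a stereocentre that carries the methyl group, the formyl group, C3 and C8. At the saddle point between the two sides, the formyl group is s-trans to the reacting C9-C3 double bond. How high is the barrier to this ring closure?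

No structure was relaxed in a solvent: each number there rests on single points at the gas-phase geometries and is set against the gas phase; energies are electronic, at B3LYP-D3(BJ)/def2-SVP, the barrier counted from the complex of the two partners; 0.5 kcal/mol or less counts as about the same. The calculation gives this cycloaddition a barrier of 10.0 kcal/mol in the gas phase. In the conductor-like model acetonitrile raises the barrier by 1.2 kcal/mol and toluene raises it by 0.6 kcal/mol. In SMD acetonitrile raises the barrier by 1.7 kcal/mol and toluene raises it by 1.1 kcal/mol. Which of the two continuum models is used, the conductor-like one or SMD, moves the barrier by no more than 0.5 kcal/mol for either solvent. Charges are IAO charges. The labelled atoms are C8, N5 and S4 of the nitrile sulfide and C9 and C3 of methacrolein, and at them C8-C9 and S4-C3 form, C8-N5 drops to a double bond and C9-C3 drops to a single bond. The labelled atoms bear 0.14 e more charge, whatever its sign, at the transition state than at the reactant end of the path. Take 100 steps computed alike whose labelled atoms bear over 0.10 e more charge, signs aside, at the transition state: acetonitrile in the conductor-like model lowers the barrier in 64 of them, leaves it about the same in 20 and raises it in 16; this step is among the 16 with the higher barrier; in SMD acetonitrile raises this step's barrier.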